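In the reaction `C[C:8](C)([O:2][c:10]1[cH:9][c:7](cc2oc(C3(C=CC(C=C3)=O)O)cc(c12)=O)O)[CH:4]=[CH2:3]>>[CH2:3]([CH:4]=[C:8](C)C)[C@@H:9]1[C:7](O)=Cc2c([C:10]1=[O:2])c(cc(o2)C1(O)C=CC(C=C1)=O)=O`, one bond has to form, C3-C9, and one has to break, C8-O2. As drawn, the step is a Claisen shift of an allyl aryl ether. In the reactant, C8 carries two methyl groups and a vinyl group made up of C4 and the terminal carbon C3, and it is bonded through O2 to the ring carbon C10. C9 is a ring carbon bearing one hydrogen, and it stands between C10 and C7, which carries a hydroxyl group. Next to C10 stands a ring-fusion carbon, and the fused ring holds a carbonyl group and a ring oxygen. In the product, C9 is a saturated ring carbon bearing its hydrogen and C3.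

The drawn structures also demand changes beyond the two main bonds. O2-C10 rises to a double bond, and so does C4-C8, while C3-C4 becomes single. In the ring, C10-C9 and C9-C7 each drop to a single bond.

How long are the two main bonds at the transition state? For reference, the reactant has C8-O2 of length 1.46 Å at the path's start, and the product has C3-C9 at 1.56 Å at the path's product end. The saddle point shows 2.22 Å for C3-C9 and 2.13 Å for C8-O2 at the transition state.

What bonding do the atoms share in that structure? Here, bond orders are Wiberg's, taken from GFN2-xTB. The two main bonds carry a C3-C9 bond order of 0.31 at the transition state and a C8-O2 bond order of 0.25. The ring bonds at C9 carry a C10-C9 bond order of 1.20 and a C9-C7 bond order of 1.23. The oxygen on C10 shows an O2-C10 bond order of 1.49. The vinyl carbons and C8 show a C4-C8 bond order of 1.38 and a C3-C4 bond order of 1.52.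

What is the barrier, and where does the step come out? For the energies, barriers start from the minimum at the start of the path, in gas-phase electronic energy, if nothing else is said. Behind geometries and energies stands a neural network potential, OrbMol v2. The calculation shows a barrier that comes to 30.8 kcal/mol. This step carries a reaction energy of 2.2 kcal/mol between the two end minima. The path started from a single starting conformer. The potential approximates ωB97M-V with def2-TZVPD. To agree with DFT on like steps, the energy of the saddle point was lowered by three tenths of a kcal/mol.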